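`CC(C)/[CH:2]=[N+:4](/C)[CH2-:5].Br[C:8]#[CH:6]>>CC(C)[C@@H:2]1[N:4](C)[CH2:5][C:8](Br)=[CH:6]1`

`C/[N+:4]([CH2-:5])=[CH:2]/[C:1](C)=[O:7].Br[C:8]#[CH:6]>>C[N:4]1[CH2:5][C:8](Br)=[CH:6][C@H:2]1[C:1](C)=[O:7]`

One class holds both reactions shown: taken from left to right as drawn, either one is a 1,3-dipolar cycloaddition of an azomethine ylide to an alkyne.

Same in both, the isopropyl member and the acetyl member: the alkyne, with bromine on C8 and hydrogen on C6, and the ylide backbone, in which N4 carries a methyl group and links C2 to the methylene end C5. On the left-hand side of each reaction stand two separate molecules, the ylide and the alkyne. The ylide has a positive charge drawn on N4, a negative charge on C5 and a double bond between C2 and N4; the alkyne has a triple bond between C6 and C8. On the right-hand side stands one neutral molecule with a ring of five atoms: C2, N4, C5, C8 and C6. That side has two bonds that the left-hand side lacks, C2-C6 and C5-C8. No link between two atoms is gone: C6-C8 is drawn double on the right and C2-N4 single, and the two formal charges are gone. The one changed group sits on C2. It is isopropyl in the isopropyl member; in the acetyl member it is acetyl, bonded through its carbonyl carbon C1, which carries O7. On the left-hand side, C2 is an end of the double bond to N4. On the right-hand side, the group stands on that same atom, a ring atom carrying the new bond C2-C6.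

Only the level changes; the reaction energies stay electronic and in the gas phase; the structures of reactants and products were optimised once, at B3LYP-D3(BJ)/def2-SVP, and both levels use them; lower means further towards the negative; at 1.0 kcal/mol or less apart, two reaction energies are too close to call; a reaction energy is, for both members, the difference between the separate, relaxed molecules of the two sides, left-hand side subtracted from right-hand side.

At B3LYP/def2-SVP the reaction energy of the isopropyl member is -86.3 kcal/mol and that of the acetyl member -67.9 kcal/mol; the two differ by 18.4 kcal/mol, with the isopropyl member the lower.

The isopropyl member's reaction energy at B3LYP-D3(BJ)/def2-SVP amounts to -93.6 kcal/mol, the acetyl member's to -75.0 kcal/mol; the two differ by 18.6 kcal/mol, with the isopropyl member the lower.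

The acetyl member's reaction energy less the isopropyl member's equals the energy of an exchange on paper, in which the acetyl member's reaction runs forwards and the isopropyl member's backwards.

The shifts from B3LYP/def2-SVP to B3LYP-D3(BJ)/def2-SVP are -7.3 kcal/mol (the isopropyl member) and -7.1 kcal/mol (the acetyl member): the difference goes from +18.4 kcal/mol to +18.6 kcal/mol, a change of 0.2 kcal/mol.

For 876 counted pairs from 582 reactions of the class, the median sizes are 7.5 kcal/mol for the shift of a reaction energy and 0.6 kcal/mol for the change of a difference; in eight pairs out of ten the change stays at 1.2 kcal/mol or less; 784 pairs can be ranked at B3LYP/def2-SVP, and at B3LYP-D3(BJ)/def2-SVP the ranking is unchanged in 755, reversed in none and lost, as too close, in 29; this pair was itself counted for the class.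

If a pair is a new one of this class, take the difference at B3LYP-D3(BJ)/def2-SVP to be its value at B3LYP/def2-SVP: within 1.2 kcal/mol of that value eight times out of ten; in 755 of the 784 ranked pairs the lower member stays the same; for a single reaction energy the median shift is 7.5 kcal/mol: at least twice a difference's 0.6 kcal/mol; the accuracy of either level is not what these counts test.

The rule, applied to this pair, misses by 0.2 kcal/mol, within the 1.2 kcal/mol allowed; at B3LYP/def2-SVP as at B3LYP-D3(BJ)/def2-SVP, the lower reaction energy belongs to the isopropyl member.

How often such an estimate holds was counted on some computed cases of the class; for further cases it may hold less often.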